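Notes to self, reading the drawing first. The alkyne `CC(C)(c1c(F)c(F)c(F)c(F)c1F)[C:5]#[CH:2]` ends in C2, which carries one hydrogen; the other alkyne carbon, C5, is bonded to a carbon that bears two methyl groups and a pentafluorophenyl ring. The partner `C[S:3][OH:4]` is methanesulfenic acid: S3 carries a methyl group and a single bond to O4, and O4 carries H4. The product side is one molecule, `CC(C)(c1c(F)c(F)c(F)c(F)c1F)/[CH:5]=[CH:2]/[S@:3](C)=[O:4]`, which holds the atoms of both.

As drawn, from left to right, this step is a syn addition of a sulfenic acid to an alkyne over five centres, giving the vinyl sulfoxide.

On the product side two bonds are new, C5-H4 and C2-S3, and one is gone, O4-H4. H4 passes from O4 to C5. Sulfur ends up on C2, the carbon that already had its own hydrogen. The C5-C2 triple bond of the alkyne stands as a double bond in the product. Each alkene carbon now has one hydrogen and one other neighbour: C5 has the former H4 and the carbon with the two methyl groups, and C2 has its original hydrogen and S3. Across that double bond, S3 and the carbon with the two methyl groups are drawn trans, which puts S3 and H4 on the same side. S3 now has three neighbours: the methyl carbon, C2 and O4. O4 has lost its hydrogen, and its bond to sulfur, single in the acid, is drawn double in the sulfoxide. S3 is drawn as a stereocentre with one specified configuration.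

By reaction energy is meant the difference between the separate, relaxed molecules of the two sides; all energies are electronic energies in the gas phase; one set of geometries, optimised at B3LYP-D3(BJ)/def2-SVP, serves both levels.

At M06-2X/def2-TZVP this step's reaction energy is -29.1 kcal/mol; at ωB97M-V/def2-TZVP it is -32.2 kcal/mol, a shift of -3.1 kcal/mol.

In this class, with 289 steps counted, shifts run from -3.4 kcal/mol to -2.6 kcal/mol in eight cases of ten, with a median of -2.9 kcal/mol; this step is among those counted and lies inside that span.

As to a further step of the class, the reaction energy at ωB97M-V/def2-TZVP is estimated as the one at M06-2X/def2-TZVP less 2.9 kcal/mol; 0.5 kcal/mol is the margin, as far as that span reaches from the median; what the margin covers is the shift's spread among the counted steps, not the error of either level.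

Applied to this step, the rule turns -29.1 kcal/mol into -32.0 kcal/mol (less 2.9 kcal/mol); the calculation at ωB97M-V/def2-TZVP has -32.2 kcal/mol, 0.2 kcal/mol away, inside the margin.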